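Notes to self on the imidoyl shift in `[H]/N=[CH:5]\[N:8](O)/[C:1](N)=[N:4]/[H]`. The forecaster's first thought on seeing the structures was that this should be a migration of one carbon between the two nitrogens of an amidine unit. What can be read off the drawing is this. C5 is the carbon of the formimidoyl group, and in the reactant it sits on N8, the nitrogen that also carries the hydroxy group. N8 is joined to C1, and C1 bears an amino group and a double bond to N4. In the product `[H]/N=[CH:5]\[NH:4]/[C:1](N)=[N:8]/O` the carbon C5 is attached to N4. The bond C5-N4 forms and the bond N8-C5 breaks. In the drawn structures N8-C1 rises to a double bond, and C1-N4 drops to a single bond. The reacting atoms C5, N8, C1 and N4 make up a ring of four atoms at the transition state.

Now the reasoning toward the guesses. The forecaster reasoned that C5 should accept electron density through its own imine nitrogen as N4 attacks. It reasoned that the migrating carbon could therefore carry both partial bonds at once. That feature was expected to ease the transfer compared with the shift of a saturated group. Against this, the forecaster argued that the small cyclic arrangement would cost energy in the angles at C1 and C5, and that the lone pair on N4 would have to reach around the amidine to get to C5. From these two opposing points the forecaster inferred its value for the barrier. On geometry, the forecaster thought that the product would be the more stable side, and that this alone should leave the breaking bond less stretched than the forming bond is still long. It reasoned further that the four-atom ring would force the two partial bonds to similar lengths. The forming bond was expected to be the longer of the two. The forecaster judged that both bonds would be about midway, and it concluded that the transition state would be central.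

On to the computed saddle point, geometry before energy. The optimised structure has C5-N4 measuring 1.80 Å at the transition state. For reference, the same bond ends as C5-N4 measuring 1.39 Å at the product end of the path. The blind forecast of 1.95 Å for C5-N4 at the transition state was 0.15 Å too long, which counts as a hit. The departing contact is N8-C5 measuring 1.78 Å, starting from N8-C5 measuring 1.41 Å at the reactant end of the path. For this bond, the blind forecast of 1.85 Å for N8-C5 at the transition state was 0.07 Å too long, which counts as a hit.

The vibration that carries the system over the top is a single imaginary frequency of 526i cm-1. Within that mode, of the stretching of the two forming and breaking bonds in the imaginary mode, C5-N4 makes up 71%.

Next question: how far has each bond come? A convention to fix beforehand: the charges are IAO charges and the bond orders are of Wiberg's kind, in the IAO basis. The analysis shows C5-N4 with a bond order of 0.53 at the transition state and N8-C5 with a bond order of 0.54. The two amidine bonds appear as N8-C1 with a bond order of 1.29 and C1-N4 with a bond order of 1.39. In terms of progress, C5-N4 has covered 47% of the way to its product bond order, and N8-C5 has covered 49% of the way to its product bond order. Averaged, the two forming and breaking bonds have made 48% of their change in bond order on average. Following the whole path, along the path N8-C5 and C5-N4 change together, and the path runs in one stage. As to where the saddle point lies, the blind forecast that the transition state would be central holds: this is a central transition state.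

Charges, each next to its reactant value. The migrating carbon goes from C5 with a charge of 0.11 e at the reactant end of the path to C5 with a charge of 0.17 e at the transition state. The nitrogen it leaves goes from N8 with a charge of -0.03 e at the reactant end of the path to N8 with a charge of -0.17 e at the transition state. The nitrogen it joins goes from N4 with a charge of -0.55 e at the reactant end of the path to N4 with a charge of -0.45 e at the transition state.

Finally the energies. Convention for these notes: barriers are counted from the minimum at the reactant end of the path; unless something else is named they are given in electronic energy, in the gas phase, at B3LYP-D3(BJ)/def2-SVP. Across the step there is a -5.0 kcal/mol reaction energy in electronic energy between the minima at the two ends of the path at B3LYP-D3(BJ)/def2-SVP in the gas phase. Single points on the same geometries give a barrier in electronic energy above the minimum at the reactant end of the path at M06-2X/def2-TZVP//B3LYP-D3(BJ)/def2-SVP in the gas phase that comes to 45.2 kcal/mol. A second check yields a barrier in electronic energy above the minimum at the reactant end of the path at ωB97M-V/def2-TZVP//B3LYP-D3(BJ)/def2-SVP in the gas phase that comes to 43.7 kcal/mol. At the level of the geometry itself the climb is a barrier in electronic energy above the minimum at the reactant end of the path at B3LYP-D3(BJ)/def2-SVP in the gas phase that comes to 44.8 kcal/mol. The blind forecast of 31.0 kcal/mol for the barrier in electronic energy above the minimum at the reactant end of the path at B3LYP-D3(BJ)/def2-SVP in the gas phase was 13.8 kcal/mol too low.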